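One bond has to be made and two have to be broken: in `O=[C:5]([N:6]=[N+:4]=[N-:7])[C:8]1(C2CCC2)CC1>>[N:7]#[N:4].O=[C:5]=[N:6][C:8]1(C2CCC2)CC1`, C8-N6 forms, C8-C5 breaks and N6-N4 breaks. As drawn, from left to right, this step is a Curtius rearrangement.

What can a sceptic take from the drawing alone? C8 is a member of a three-membered ring and also carries a cyclobutyl group. C5 carries the oxygen and is joined to C8 and to N6. N6, N4 and N7 make up a chain of three nitrogens, with the formal plus charge on N4 and the formal minus charge on N7. On the right of the arrow, N7 and N4 stand apart as dinitrogen, `[N:7]#[N:4]`, and C8 sits on N6 in `O=[C:5]=[N:6][C:8]1(C2CCC2)CC1`. C8 changes its partner from C5 to N6. Two further bonds belong to the count: C5-N6 rises to a double bond, and N4-N7, drawn double on the left, rises to a triple bond. Both rings are drawn intact on each side of the arrow.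

Three things remain open, and the drawing settles none of them. How high is the barrier? Where along the path does the transition state lie? And do the bonds change together or one after the other?

Any number needs its terms fixed. The level is B3LYP-D3(BJ)/def2-SVP in the gas phase and the energies are given in electronic energy, unless something else is named; a barrier is counted from the minimum at the reactant end of the path. Bond orders are Wiberg bond orders in the IAO basis and charges are IAO charges.

What is there to inspect near the start of the stretch? The three distances to watch are C8-N6, C8-C5 and N6-N4, each with its bond order. In the calculation, at 1% of the stretch of the path in which the bonds change the electronic energy at B3LYP-D3(BJ)/def2-SVP in the gas phase is 15.2 kcal/mol above the minimum at the reactant end of the path, with C8-N6 at 2.40 Å (bond order 0.02), C8-C5 at 1.53 Å (0.93), N6-N4 at 1.36 Å (1.30).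

Next in question is the saddle point. Where does it lie? The transition state comes at 23% of the stretch of the path in which the bonds change, and judged by how far the bond changes have come, the transition state is early. What do the three bonds look like at that point? At 23% of the stretch of the path in which the bonds change the electronic energy at B3LYP-D3(BJ)/def2-SVP in the gas phase is 39.1 kcal/mol above the minimum at the reactant end of the path, with C8-N6 at 2.17 Å (bond order 0.16), C8-C5 at 1.57 Å (0.78), N6-N4 at 1.78 Å (0.50).

The height of the barrier has to be stated on its own. The computed path has a 39.1 kcal/mol barrier in electronic energy above the minimum at the reactant end of the path at B3LYP-D3(BJ)/def2-SVP in the gas phase. Beside it stands a 31.1 kcal/mol barrier in electronic energy above the minimum at the reactant end of the path at ωB97M-V/def2-TZVP//B3LYP-D3(BJ)/def2-SVP in the gas phase.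

Two comparisons have to be made at the saddle point. N6-N4 is further along than C8-N6 at the transition state, and at the transition state, C8-C5 is less advanced than N6-N4.

Now the whole path has to be questioned: do the bonds change together or one after the other? Along the path the bonds change in one stage. Along the path C8-N6 lags behind N6-N4, and along the path C8-C5 lags behind N6-N4. Where does each of the three bonds reach the midpoint of its change? N6-N4 reaches half of its change at 17% of the stretch of the path in which the bonds change. C8-C5 reaches half of its change at 45% of that stretch, and C8-N6 reaches half of its change at 48% of that stretch. And the pair of bonds at C8? Along the path C8-C5 and C8-N6 change together.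

One more look is owed to the three bonds, toward the far side of the stretch. On the computed path, at 98% of the stretch of the path in which the bonds change the electronic energy at B3LYP-D3(BJ)/def2-SVP in the gas phase is 26.1 kcal/mol below the minimum at the reactant end of the path, with C8-N6 at 1.49 Å (bond order 0.88), C8-C5 at 2.11 Å (0.06), N6-N4 at 2.73 Å (0.01). The point at 98% of that stretch is not the path's end: its energy stands 18.2 kcal/mol above the minimum at the product end of the path. The calculation gives a -44.3 kcal/mol reaction energy in electronic energy between the minima at the two ends of the path at B3LYP-D3(BJ)/def2-SVP in the gas phase. With the geometries unchanged, a better level, ωB97M-V/def2-TZVP, gives this step a reaction energy of -52.3 kcal/mol.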